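Start with the groups on the reacting atoms. Here is the azide, `COC(=O)[N:8]=[N+:1]=[N-:5]`. The methoxycarbonyl group sits on N8, N1 stands in the middle of the chain, and N5 is the bare terminal nitrogen. Here is the alkene, `C[C:4](CO)=[CH2:6]`. C4 carries a methyl group and a hydroxymethyl group, while C6 is a bare methylene end.

What has to happen? The two ends of the azide, N8 and N5, must each bond to one alkene carbon, and two new bonds form in either case. The product is a ring of five atoms: N8, N1, N5, C4 and C6. So the fork lies in how the alkene is turned. On the substituted carbon at terminal nitrogen path, drawn as `COC(=O)[N:8]=[N+:1]=[N-:5].C[C:4](CO)=[CH2:6]>>COC(=O)[N:8]1[N:1]=[N:5][C@@:4](C)(CO)[CH2:6]1`, N8-C6 and N5-C4 form. On the substituted carbon at substituted nitrogen path, drawn as `COC(=O)[N:8]=[N+:1]=[N-:5].C[C:4](CO)=[CH2:6]>>COC(=O)[N:8]1[N:1]=[N:5][CH2:6][C@@:4]1(C)CO`, N8-C4 and N5-C6 form, and the product is `COC(=O)N1N=NC[C@@]1(C)CO`.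

Which way round should the alkene lie? You can follow a blind forecast here, made from the structures alone. The forecaster reasoned that the methoxycarbonyl group would pull electron density out of the azide. It reasoned that the alkene would then feed electrons into the azide. It thought that the biggest acceptor lobe on N5 would meet the biggest donor lobe on C6. To the forecaster this pairing would put a partial positive charge on C4, where the methyl and hydroxymethyl groups would stabilise it. The other turn would leave that charge on the bare C6, and the forecaster judged that it would be poorly stabilised there. The forecaster expected that the substituted carbon at substituted nitrogen path would have the lower barrier. It argued that C4 beside N8 would carry a penalty of its own, and that this penalty would eat into the margin.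

What follows is electronic energy at ωB97M-V/def2-TZVP on geometries from B3LYP-D3(BJ)/def2-SVP in the gas phase, with each barrier counted from the separated molecules, wherever nothing else is named. The blind forecast that the substituted carbon at substituted nitrogen path would have the lower barrier holds: the barrier in electronic energy above the separated molecules at ωB97M-V/def2-TZVP//B3LYP-D3(BJ)/def2-SVP in the gas phase on the substituted carbon at terminal nitrogen path, 22.3 kcal/mol, is higher than that on the substituted carbon at substituted nitrogen path, 15.2 kcal/mol. On the size of the gap, the blind forecast of 2.5 kcal/mol for the gap by which the substituted carbon at substituted nitrogen path would lie below the other, both barriers taken in electronic energy above the separated molecules at ωB97M-V/def2-TZVP//B3LYP-D3(BJ)/def2-SVP in the gas phase, came out 4.6 kcal/mol too small.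

Now walk each path to its saddle point, where the reacting atoms form a ring of five atoms. How far have the new bonds come there? Bond orders are Wiberg bond orders in the IAO basis, at B3LYP-D3(BJ)/def2-SVP. Start with the path that bonds C4 to N5: N8-C6 has covered 32% of the way to its product bond order at the transition state of the substituted carbon at terminal nitrogen path, and N5-C4 has covered 34% of the way to its product bond order. Now the path that bonds C4 to N8: N8-C4 has covered 23% of the way to its product bond order at the transition state of the substituted carbon at substituted nitrogen path, and N5-C6 has covered 38% of the way to its product bond order. At the transition state of the substituted carbon at substituted nitrogen path, N5-C6 is further along than N8-C4.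

Where does that leave the fork? The substituted carbon at substituted nitrogen path is favoured over the substituted carbon at terminal nitrogen path, of the paths computed, and the barrier in electronic energy above the separated molecules at ωB97M-V/def2-TZVP//B3LYP-D3(BJ)/def2-SVP in the gas phase of the substituted carbon at substituted nitrogen path lies 7.1 kcal/mol below that of the substituted carbon at terminal nitrogen path.

What about the two products? The reaction energy in electronic energy between the separate, relaxed molecules of the two sides at ωB97M-V/def2-TZVP//B3LYP-D3(BJ)/def2-SVP in the gas phase on the substituted carbon at terminal nitrogen path, -34.9 kcal/mol, and that on the substituted carbon at substituted nitrogen path, -35.7 kcal/mol, are about the same.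

Then turn to the saddle points themselves. How far along the path do they stand? The transition state is early in both paths. The mean share of their change in bond order that the two forming bonds have made at the transition state of the substituted carbon at terminal nitrogen path, 33%, and that at the transition state of the substituted carbon at substituted nitrogen path, 30%, are about the same. And how evenly do the two new bonds share the work? The synchronicity at the transition state of the substituted carbon at terminal nitrogen path, 0.97, is larger than that at the transition state of the substituted carbon at substituted nitrogen path, 0.75.

One last question for you: what do the barriers look like at the level that supplied the geometries? The barrier in electronic energy above the separated molecules at B3LYP-D3(BJ)/def2-SVP in the gas phase on the substituted carbon at terminal nitrogen path, 15.3 kcal/mol, is higher than that on the substituted carbon at substituted nitrogen path, 5.8 kcal/mol.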